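`N=[C:6](N)[NH2:9].C=[CH:4]C`

The bonds to be made are C4-C6 and H4-N9, and the bonds to be broken are C4-H4 and C6-N9, in the reaction `N=[C:6](N)[NH2:9].C=[CH:4]C>>[H]/N=[C:6](\N)[C:4](=C)C.[NH3:9]`. The steps classed with this one are steps that start from two molecules, taken from a public data set and computed anew; they share one pattern of bonds with it: a carbon-carbon bond forms, a hydrogen-nitrogen bond forms, a carbon-hydrogen bond breaks and a carbon-nitrogen bond breaks. Of a structure only the changing bonds, and which of them have an atom in common, decide on membership; 10 non-hydrogen atoms is the largest member's size. The first molecule, `N=[C:6](N)[NH2:9]`, is guanidine. Its central carbon, C6, carries three nitrogen atoms: an imine nitrogen joined by a double bond and bearing one hydrogen, and two amino groups joined by single bonds. One of these amino groups is N9, which bears two hydrogen atoms as drawn. The second molecule, `C=[CH:4]C`, is propene. Its reacting carbon, C4, is the inner carbon of the double bond, and it bears a methylene end through that double bond, a methyl group and the hydrogen H4. Each of the two reacting carbons stands in a double bond, C6 to nitrogen and C4 to carbon. No atom in either molecule bears a formal charge. At the saddle point, C4, C6, N9 and H4 form a ring of four atoms. The new bond C4-C6 joins the two carbon skeletons in the amidine `[H]/N=[C:6](\N)[C:4](=C)C`, where C6 now bears the imine nitrogen, the remaining amino group and C4, and C4 bears the methylene end, the methyl group and C6. N9 with H4 is the ammonia molecule `[NH3:9]`, with three hydrogen atoms on N9. In this class two molecules meet at the saddle point; level, geometries and harmonic frequencies: B3LYP-D3(BJ)/def2-SVP; ideal gases, 298.15 K, 1 atm each; barriers count from the separated molecules. To the electronic barrier are added the changes in zero-point energy and thermal enthalpy and the entropy term, which is minus the temperature times the change in entropy. This step's barrier: 74.2 kcal/mol in electronic energy, 83.7 kcal/mol in free energy; the correction is +9.5 kcal/mol. +11.4 kcal/mol is the entropy term by itself: where two molecules moved and turned freely, one unit does so at the saddle point, and the rest has become vibration. +9.7 kcal/mol is the median correction over 130 of the class's steps, and +8.3 kcal/mol to +11.2 kcal/mol holds four in five of them; the step told here lies inside that range. Adding 9.7 kcal/mol to the electronic barrier of each of these steps gave the one in free energy to within 1.5 kcal/mol in at least four cases in five: the margin to keep. This step's own sum, 83.9 kcal/mol, misses the computed 83.7 kcal/mol by 0.2 kcal/mol: inside the margin.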